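`O=[c:4]1[o:6][n:2][c:8](-[c:5]2cccc(C3CCC3)c2)[o:3]1`

The reacting atoms, apart from C5, sit in a five-membered ring: C4, O6, N2, C8 and O3. C4 carries an exocyclic carbonyl oxygen and is bonded to both ring oxygens, O6 and O3. N2 is bonded to O6 and, by a double bond, to C8. C8 bears an aryl ring through C5, and that ring has a cyclobutyl group meta to C5.

The step is drawn as `O=[c:4]1[o:6][n:2][c:8](-[c:5]2cccc(C3CCC3)c2)[o:3]1>>O=[C:4]=[O:6].c1cc(C2CCC2)c[c:5]([N:2]=[C:8]=[O:3])c1`. The step drawn here, read from left to right, is a loss of carbon dioxide from a dioxazolone to an isocyanate (the Lossen type).

Which bonds change? C5-C8, N2-O6 and C4-O3 break, and C5-N2 forms, so the aryl ring passes from carbon to nitrogen. C8-O3 rises to a double bond in the isocyanate, and O6-C4 rises to a double bond in the carbon dioxide that leaves.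

How high does the saddle point of this step stand? Unless something else is named, an energy here is an electronic energy at ωB97M-V/def2-TZVP on geometries from B3LYP-D3(BJ)/def2-SVP in the gas phase, and a barrier is counted from the reactant at its lowest located minimum. On that footing the calculation finds a 45.1 kcal/mol barrier in electronic energy above the reactant at its lowest located minimum at ωB97M-V/def2-TZVP//B3LYP-D3(BJ)/def2-SVP in the gas phase.

What becomes of that number as the kind of energy changes? The next kind in line gives a 41.8 kcal/mol barrier in electronic energy with zero-point energy above the reactant at its lowest located minimum at ωB97M-V/def2-TZVP//B3LYP-D3(BJ)/def2-SVP in the gas phase. Going from electronic energy to electronic energy with zero-point energy at B3LYP-D3(BJ)/def2-SVP in the gas phase lowers the barrier, counted from the reactant at its lowest located minimum, by 3.3 kcal/mol.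

What about the enthalpy? The enthalpy of activation is the enthalpy of the saddle point minus that of the reactant. For this step the calculation arrives at a 42.6 kcal/mol barrier in enthalpy above the reactant at its lowest located minimum at ωB97M-V/def2-TZVP//B3LYP-D3(BJ)/def2-SVP in the gas phase. Going from electronic energy to enthalpy at B3LYP-D3(BJ)/def2-SVP in the gas phase lowers the barrier, counted from the reactant at its lowest located minimum, by 2.5 kcal/mol.

And the free energy? The harmonic treatment gives a 40.4 kcal/mol barrier in free energy (harmonic, 1 atm) above the reactant at its lowest located minimum at ωB97M-V/def2-TZVP//B3LYP-D3(BJ)/def2-SVP in the gas phase. The treatment of the low modes gives a 40.9 kcal/mol barrier in free energy (low modes after Grimme, 1 atm) above the reactant at its lowest located minimum at ωB97M-V/def2-TZVP//B3LYP-D3(BJ)/def2-SVP in the gas phase.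

What does the standard state do to these two? The harmonic treatment now yields a 40.4 kcal/mol barrier in free energy (harmonic, 1 M) above the reactant at its lowest located minimum at ωB97M-V/def2-TZVP//B3LYP-D3(BJ)/def2-SVP in the gas phase. The low-mode treatment yields a 40.9 kcal/mol barrier in free energy (low modes after Grimme, 1 M) above the reactant at its lowest located minimum at ωB97M-V/def2-TZVP//B3LYP-D3(BJ)/def2-SVP in the gas phase.

From where is the count made? This step starts from one molecule, and the path has a minimum at its reactant end, which is a starting point of its own. Counted from there, the saddle point stands at a 45.1 kcal/mol barrier in electronic energy above the minimum at the reactant end of the path at ωB97M-V/def2-TZVP//B3LYP-D3(BJ)/def2-SVP in the gas phase.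

Where does the step lead? The step shows a reaction energy of -41.0 kcal/mol in electronic energy between the minima at the two ends of the path at ωB97M-V/def2-TZVP//B3LYP-D3(BJ)/def2-SVP in the gas phase. The path also has a reaction energy of -46.0 kcal/mol in electronic energy between the minima at the two ends of the path at B3LYP-D3(BJ)/def2-SVP in the gas phase.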